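`COC(=O)[C:2]1=[C:9](C(=O)N(C)C)[C@@H:5]2O[C@H:4]1[CH:3]=[CH:6]2`

An ester group sits on C2 and a dimethylamide group on C9, and these two carbons are joined by a double bond. Next to them stand C4 and C5, two bridgehead carbons that each carry one hydrogen: C4 is bonded to C2, and C5 to C9. The reaction as drawn is `COC(=O)[C:2]1=[C:9](C(=O)N(C)C)[C@@H:5]2O[C@H:4]1[CH:3]=[CH:6]2>>COC(=O)[C:2]#[C:9]C(=O)N(C)C.o1[cH:5][cH:6][cH:3][cH:4]1`.

What is the skeleton of the reactant? Six carbons, C2, C9, C5, C6, C3 and C4, form a six-membered ring. An oxygen spans C4 and C5 across that ring. Each five-membered ring in the molecule holds that oxygen, C4 and C5: one runs through C2 and C9, the other through C3 and C6. The second carbon-carbon double bond of the molecule lies between C3 and C6, and those two carbons carry only hydrogen as substituents.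

Which bonds have to go? The products are an open chain with the ester and dimethylamide groups at the two ends of a carbon-carbon triple bond, and furan, a five-membered ring of four carbons and the oxygen. C5-C9 breaks, and C4-C2 breaks in the same step. These are the only two bonds lost: the oxygen keeps its bonds to C4 and C5.

What becomes of the bonds that remain? C2-C9 is a double bond in the reactant and a triple bond in the product. In the ring that survives, C5-C6 rises to a double bond, C3-C4 rises to a double bond, and C6-C3 drops to a single bond. Read from right to left, the arrow is a cycloaddition of furan across the triple bond; read as drawn, it takes that adduct apart.

How high is the barrier to this fragmentation?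

No structure was relaxed in a solvent: each number there rests on single points at the gas-phase geometries and is set against the gas phase; energies are electronic, at B3LYP-D3(BJ)/def2-SVP, the barrier counted from the minimum at the reactant end of the path; 0.5 kcal/mol or less counts as about the same. The calculation gives this fragmentation a barrier of 34.1 kcal/mol in the gas phase.

The conductor-like model lowers the barrier by 0.2 kcal/mol in acetonitrile and lowers it by 0.1 kcal/mol in toluene: both count as about the same as in the gas phase. SMD raises the barrier by 0.1 kcal/mol in acetonitrile and raises it by 0.1 kcal/mol in toluene: both count as about the same as in the gas phase. For each solvent the two continuum models, the conductor-like one and SMD, give barriers within 0.5 kcal/mol of each other.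

The charges are IAO charges. The labelled atoms are the six ring carbons as drawn, C2, C9, C3, C4, C5 and C6, and at them C5-C9 and C4-C2 break, C5-C6 and C3-C4 rise to double bonds, C6-C3 drops to a single bond and C2-C9 becomes a triple bond. Signs aside, the labelled atoms bear about as much charge at the transition state as at the reactant end of the path. Of every 100 steps computed alike whose labelled atoms bear about as much charge, signs aside, at the transition state, acetonitrile in the conductor-like model lowers the barrier in 51, leaves it about the same in 33 and raises it in 16: this step is one of the 33 with about the same barrier; in SMD acetonitrile leaves this step's barrier about the same.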